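On seeing the two structures, the forecaster thought of one question: which end of each molecule should bond to which end of the other. The step as drawn is `Clc1cccc([N:1]=[N+:6]=[N-:3])c1.CO/[CH:4]=[CH:7]/C=O>>CO[C@@H:4]1[N:3]=[N:6][N:1](c2cccc(Cl)c2)[C@H:7]1C=O`.

The step drawn here, read from left to right, is a 1,3-dipolar cycloaddition of an azide to an alkene.

Partner A is `[N-:3]=[N+:6]=[N:1]c1cccc(Cl)c1`, which bears N1, N3 and N6, and partner B is `CO/[CH:4]=[CH:7]/C=O`, which bears C4 and C7.

What is certain from the drawing alone? N1 carries the chlorinated aryl ring, N3 is the terminal nitrogen and N6 sits between them. C4 carries the methoxy group and C7 carries the aldehyde group. Two bonds form, N1-C7 and N3-C4, and a ring of five atoms closes in the product.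

Everything beyond that needs an argument. The forecaster reasoned that the methoxy group and the aldehyde group would polarize the double bond. C4 should then be the electrophilic end and C7 the nucleophilic end. In the azide, the forecaster mistook N3 for the nucleophilic end and N1 for the electrophilic one, when in fact the substituted N1 is the nucleophilic end and the terminal N3 the electrophilic one. The forecaster argued that the chlorine on the ring would strengthen the supposed electrophilic character at N1. From this mistaken picture of the azide, it concluded that N3 to C4 and N1 to C7 would be the charge-matched pairing. The forecaster expected this supposedly complementary activation to make the barrier easier to cross than for an azide adding to a plain alkene. The forecaster expected N3-C4 to run ahead of N1-C7 because, in that picture, it joins the two most reactive ends. It reasoned that N1-C7 would stay long because the carbon bearing the aldehyde would build up negative charge that N1 would capture only gradually. The forecaster judged bond formation at the saddle point to be partial; it concluded that the transition state would be central.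

Each of these claims can now be tested, and the shape of the path has to be settled ahead of them. In the calculation, the path has a single stage. How high is the climb to its saddle point? Any height needs a stated basis: unless something else is named, an energy here is an electronic energy at ωB97M-V/def2-TZVP on geometries from B3LYP-D3(BJ)/def2-SVP in the gas phase and a barrier is counted from the separated molecules. Keeping the structures of the saddle point and of the minima on both sides as B3LYP-D3(BJ)/def2-SVP gave them, the barrier in electronic energy above the separated molecules in the gas phase is 18.3 kcal/mol at B3LYP-D3(BJ)/def2-SVP, 21.8 kcal/mol at M06-2X/6-31G(d), 27.6 kcal/mol at M06-2X/def2-TZVP, 21.6 kcal/mol at PBE0-D3(BJ)/def2-TZVP and 24.6 kcal/mol at ωB97M-V/def2-TZVP. The blind forecast of 19.0 kcal/mol for the barrier in electronic energy above the separated molecules at ωB97M-V/def2-TZVP//B3LYP-D3(BJ)/def2-SVP in the gas phase lies 5.6 kcal/mol under the calculated value.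

Where does the path end in energy? Between its two sides the calculation has a reaction energy of -21.6 kcal/mol at ωB97M-V/def2-TZVP//B3LYP-D3(BJ)/def2-SVP in the gas phase, in electronic energy, between the separate, relaxed molecules of the two sides.

What does the saddle point look like? In the calculation the reacting atoms form a ring of five atoms there, and the carbonyl group on C7 is s-trans. Which distances separate the reacting ends? The optimised structure has N1-C7 at 2.08 Å at the transition state. The forecast of 2.45 Å for N1-C7 is 0.37 Å longer than the calculated value. Now the other new bond: the same structure has N3-C4 at 2.04 Å. The forecast of 2.05 Å for N3-C4 is 0.01 Å longer than the calculated value and counts as a hit.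

What should those distances be set against? The path ends with N1-C7 at 1.46 Å at the product end of the path and N3-C4 at 1.49 Å.

A distance alone leaves open how much bonding exists, so a second measure is needed. Here the bond orders are of Wiberg's kind, in the IAO basis and the charges are IAO charges, at B3LYP-D3(BJ)/def2-SVP. The saddle point carries an N1-C7 bond order of 0.35 at the transition state and an N3-C4 bond order of 0.42. Of the bonds already present in the molecules, the structure has an N1-N6 bond order of 1.40, an N3-N6 bond order of 2.02 and a C7-C4 bond order of 1.34.

How much charge has passed between the molecules at this point? Partner A has taken up 0.09 e of charge at the transition state, and partner B has given up 0.09 e of charge at the transition state.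

One question remains: how far have the new bonds come on their way to the product? N1-C7 has made 37% of its change in bond order at the transition state, and N3-C4 has made 44% of its change in bond order. On average the two forming bonds stand at 40% of their change in bond order. The blind forecast that the transition state would be central holds: the transition state is central.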